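`C=C[N:9]=[N+:5]=[N-:3].CC(C)(C)O/[CH:7]=[CH:6]/C`

N9-C6 and N3-C7 are the two bonds to be made in `C=C[N:9]=[N+:5]=[N-:3].CC(C)(C)O/[CH:7]=[CH:6]/C>>C=C[N:9]1[N:5]=[N:3][C@H:7](OC(C)(C)C)[C@H:6]1C`. No bond is drawn as breaking. N9-N5 drops to a single bond, and C6-C7 drops to a single bond. Take nothing on trust and read the atoms one at a time. In the azide `C=C[N:9]=[N+:5]=[N-:3]`, N9 carries the vinyl group, N5 stands in the middle with the formal positive charge, and N3 is the terminal nitrogen with the formal negative charge. In the alkene `CC(C)(C)O/[CH:7]=[CH:6]/C`, C7 carries the oxygen of the tert-butoxy group and C6 carries the methyl group. The product `C=C[N:9]1[N:5]=[N:3][C@H:7](OC(C)(C)C)[C@H:6]1C` holds a ring of five atoms: N9, N5, N3, C7 and C6. The azide brings three of them, N9, N5 and N3, and the alkene brings two, C7 and C6. C6 is bonded to N9 and C7 to N3, so the carbon with the oxygen ends up beside N3 and the carbon with the methyl group beside N9. N5 gains no new partner: it is still bonded to N9 and N3. The formal charges on N5 and N3 are gone in the product.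

The step drawn here, read from left to right, is a 1,3-dipolar cycloaddition of an azide to an alkene.

The drawing shows only the two ends, and a sceptic wants the path between them. Heights and bond orders lie beyond the drawing, and the terms come at the outset. Unless something else is named, an energy here is an electronic energy at B3LYP-D3(BJ)/def2-SVP in the gas phase and a barrier is counted from the complex of the two partners. By bond order is meant the Wiberg bond order in the IAO basis.

Where does the transition state lie? 41% of the stretch of the path in which the bonds change lies before the transition state. And what stands at N9-C6 and N3-C7 there? The point at 41% of the stretch of the path in which the bonds change has an electronic energy at B3LYP-D3(BJ)/def2-SVP in the gas phase of 20.8 kcal/mol above the complex of the two partners, with 2.15 Å for N9-C6 (bond order 0.32), 2.19 Å for N3-C7 (0.33). How high is that pass, then? The calculation gives a barrier of 20.8 kcal/mol at B3LYP-D3(BJ)/def2-SVP in the gas phase, in electronic energy, above the complex of the two partners. Right beside it comes a barrier of 26.4 kcal/mol at ωB97M-V/def2-TZVP//B3LYP-D3(BJ)/def2-SVP in the gas phase, in electronic energy, above the complex of the two partners.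

Has either new bond got in front at the saddle point, N3-C7 or N9-C6? N3-C7 and N9-C6 are about equally far along at the transition state. How far have the bond changes come there? Judged by how far the bond changes have come at the transition state, 34% on average (under 40% early, over 60% late), the transition state is early; the per cent of the stretch says where it lies on the way, which is another measure. Do N3-C7 and N9-C6 keep company along the path, or does one change and then the other? Along the path N3-C7 and N9-C6 change together. The path runs in one stage. At what point is N9-C6 half changed? N9-C6 is half changed at 54% of the stretch of the path in which the bonds change. And N3-C7? N3-C7 is half changed at 53% of that stretch.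

A sceptic checks the far side of the pass too. What do N9-C6 and N3-C7 look like at a point beyond it? The point at 73% of the stretch of the path in which the bonds change has an electronic energy at B3LYP-D3(BJ)/def2-SVP in the gas phase of 7.8 kcal/mol above the complex of the two partners, with 1.81 Å for N9-C6 (bond order 0.72), 1.85 Å for N3-C7 (0.70). In the calculation, from the point at 73% of that stretch the energy has 30.5 kcal/mol yet to fall to the minimum at the product end of the path. The calculation assigns the step a reaction energy of -22.7 kcal/mol at B3LYP-D3(BJ)/def2-SVP in the gas phase, in electronic energy, between the minima at the two ends of the path.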